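Take the bonds to be made and broken in `CC(N)[C:3](=O)[CH2:1][CH2:6][NH2:9]>>CC(N)[C:3](=O)[NH2:9].[CH2:1]=[CH2:6]`: C3-N9 has to form, while C1-C3 and C6-N9 have to break. The steps classed with this one are steps that start from one molecule, taken from two public data sets and computed anew; they share one pattern of bonds with it: a carbon-nitrogen bond forms, a carbon-carbon bond breaks, a carbon-nitrogen bond breaks and a carbon-carbon single bond becomes a double bond. For the class it counts which bonds change and which of them share an atom, nothing else in the molecule; no member has more than 10 non-hydrogen atoms.

What are you looking at on the left? `CC(N)[C:3](=O)[CH2:1][CH2:6][NH2:9]` is an open-chain amino ketone. C3 is its carbonyl carbon, double-bonded to oxygen, and you find a carbon on either side of it. One neighbour is C1, a methylene group; the other is a carbon bearing a methyl group, a hydrogen and a primary amino group. C1 is joined to C6, a second methylene group, and C6 bears N9, the nitrogen of a primary amino group with its two hydrogens. How do the reacting atoms connect at the saddle point? They form a ring of four atoms: C3, C1, C6 and N9. And what comes out? Two molecules. `CC(N)[C:3]([NH2:9])=O` is an amide: C3 now bears N9 in place of C1. `[CH2:1]=[CH2:6]` is ethene, where C1-C6 rises to a double bond, with two hydrogens on each carbon.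

Both barriers are electronic energies in the gas phase, counted from the minimum at the reactant end of the path, on geometries from B3LYP-D3(BJ)/def2-SVP. The barrier of this step: 61.1 kcal/mol at M06-2X/def2-TZVP; 61.0 kcal/mol at ωB97M-V/def2-TZVP; the move, -0.1 kcal/mol. Among the 419 steps of its class computed alike the median move is +0.1 kcal/mol; between -1.2 kcal/mol and +1.2 kcal/mol lie eight of ten: this step lies inside that span. The class's median move is small, +0.1 kcal/mol, so it is the allowance that counts; what carries over to a next step computed alike is the barrier at M06-2X/def2-TZVP plus the class's median, with an allowance of 1.3 kcal/mol, as an estimate of the barrier at ωB97M-V/def2-TZVP: the sum lay that near in eight of ten or more of the steps counted. With nothing added this step's barriers at M06-2X/def2-TZVP and at ωB97M-V/def2-TZVP lie 0.1 kcal/mol apart; with the median added the sum reads 61.2 kcal/mol and misses by 0.2 kcal/mol: within the allowance; for this one step adding the median widens the miss. This step is itself among the 419 steps counted.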